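`c1ccc([N-:4][N+:1]#[CH:3])cc1.COC[C:9]#[N:7]`

The ring in which the bonds change has five atoms, N4, N1, C3, N7 and C9, and the step as drawn is `c1ccc([N-:4][N+:1]#[CH:3])cc1.COC[C:9]#[N:7]>>COC[c:9]1[n:4](-c2ccccc2)[n:1][cH:3][n:7]1`. The step drawn here, read from left to right, is a 1,3-dipolar cycloaddition of a nitrile imine to a nitrile. On the left stand `[CH:3]#[N+:1][N-:4]c1ccccc1`, with its phenyl group on N4, and `COC[C:9]#[N:7]`, whose cyano carbon C9 carries the methoxymethyl group. On the right stands `COC[c:9]1[n:7][cH:3][n:1][n:4]1-c1ccccc1`, a ring with the phenyl group still on N4 and the methoxymethyl group still on C9. Two new bonds close that ring: C3-N7 forms and N4-C9 forms.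

Anyone planning this reaction wants one number for the climb between those two sides, yet a single saddle point can be quoted as several. Which kind of energy goes into the quote? From which starting point is the climb counted?

To begin, unless something else is named, an energy here is an electronic energy at ωB97M-V/def2-TZVP on geometries from B3LYP-D3(BJ)/def2-SVP in the gas phase, and a barrier is counted from the separated molecules. On that convention the step has a barrier in electronic energy above the separated molecules at ωB97M-V/def2-TZVP//B3LYP-D3(BJ)/def2-SVP in the gas phase that comes to 6.3 kcal/mol.

Now I go through the kinds of energy, one at a time. Zero-point energy comes in next, and the step then shows a barrier in electronic energy with zero-point energy above the separated molecules at ωB97M-V/def2-TZVP//B3LYP-D3(BJ)/def2-SVP in the gas phase that comes to 7.1 kcal/mol. Going from electronic energy to electronic energy with zero-point energy at B3LYP-D3(BJ)/def2-SVP in the gas phase moves the barrier, counted from the separated molecules, by 0.8 kcal/mol, which counts as about the same. For enthalpy I read a barrier in enthalpy above the separated molecules at ωB97M-V/def2-TZVP//B3LYP-D3(BJ)/def2-SVP in the gas phase that comes to 6.9 kcal/mol. Going from electronic energy to enthalpy at B3LYP-D3(BJ)/def2-SVP in the gas phase moves the barrier, counted from the separated molecules, by 0.6 kcal/mol, which counts as about the same. Free energy is the next stop, with a barrier in free energy (harmonic, 1 atm) above the separated molecules at ωB97M-V/def2-TZVP//B3LYP-D3(BJ)/def2-SVP in the gas phase that comes to 19.0 kcal/mol. Going from electronic energy to free energy (harmonic, 1 atm) at B3LYP-D3(BJ)/def2-SVP in the gas phase raises the barrier, counted from the separated molecules, by 12.7 kcal/mol. With the low modes handled separately, the step carries a barrier in free energy (low modes after Grimme, 1 atm) above the separated molecules at ωB97M-V/def2-TZVP//B3LYP-D3(BJ)/def2-SVP in the gas phase that comes to 20.2 kcal/mol. Going from electronic energy to free energy (low modes after Grimme, 1 atm) at B3LYP-D3(BJ)/def2-SVP in the gas phase raises the barrier, counted from the separated molecules, by 13.9 kcal/mol.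

The standard state is the reference concentration or pressure at which each dissolved species is taken to stand when its free energy is quoted. Changing that reference is the last item on my list of kinds. The harmonic treatment then gives a barrier in free energy (harmonic, 1 M) above the separated molecules at ωB97M-V/def2-TZVP//B3LYP-D3(BJ)/def2-SVP in the gas phase that comes to 17.1 kcal/mol. Going from electronic energy to free energy (harmonic, 1 M) at B3LYP-D3(BJ)/def2-SVP in the gas phase raises the barrier, counted from the separated molecules, by 10.8 kcal/mol. The low-mode treatment gives a barrier in free energy (low modes after Grimme, 1 M) above the separated molecules at ωB97M-V/def2-TZVP//B3LYP-D3(BJ)/def2-SVP in the gas phase that comes to 18.3 kcal/mol.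

The other choice is the zero of the count. Two partners can be counted as separated molecules, or from the complex that they form on the way to the ring. How far apart do those two zeros lie? Counted from the complex of the two partners the barrier in electronic energy at B3LYP-D3(BJ)/def2-SVP in the gas phase is 8.9 kcal/mol higher than counted from the separated molecules. Keep basis-set superposition in mind: with a double-zeta basis, partners that sit close use each other's basis functions, so the complex and the saddle point both come out a few kcal/mol too low relative to the separated molecules.

Counted from the complex, the step shows a barrier in electronic energy above the complex of the two partners at ωB97M-V/def2-TZVP//B3LYP-D3(BJ)/def2-SVP in the gas phase that comes to 14.0 kcal/mol. For free energy from that same zero, I note a barrier in free energy (harmonic, 1 M) above the complex of the two partners at ωB97M-V/def2-TZVP//B3LYP-D3(BJ)/def2-SVP in the gas phase that comes to 16.1 kcal/mol.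

Where does the step lead? The path ends with a reaction energy in electronic energy between the minima at the two ends of the path at B3LYP-D3(BJ)/def2-SVP in the gas phase that comes to -69.3 kcal/mol. The step has a reaction energy in electronic energy between the minima at the two ends of the path at ωB97M-V/def2-TZVP//B3LYP-D3(BJ)/def2-SVP in the gas phase that comes to -73.5 kcal/mol.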